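Question: how do `CC=C=O` and `CCO` exchange two hydrogen atoms in a single step, where does the transition state lie on the path, and in which order do the bonds change?

Answer. At the reactant end of the path all bonds are those of the drawn structures. The labelled reaction is `CC=[C:1]=[O:3].O[CH2:9][CH3:5]>>O[CH:9]=[CH2:5].C/C=[CH:1]/[OH:3]`. In `CC=[C:1]=[O:3]` the carbon C1 carries a double bond to the oxygen O3 and a double bond to the neighbouring carbon, which bears a methyl group. In `O[CH2:9][CH3:5]` the carbon C9 holds the hydroxyl group and the hydrogen H9, and the methyl carbon C5 next to it holds H5. The products are `[CH2:5]=[CH:9]O` and `C/C=[CH:1]/[OH:3]`. Reading the two sides against each other gives the list of changes. H9 leaves C9, so C9-H9 breaks, and H9-C1 forms. H5 leaves C5, so C5-H5 breaks, and H5-O3 forms. C9-C5 rises to a double bond, and C1-O3 drops to a single bond. The reacting atoms C1, O3, H5, C5, C9 and H9 form a ring of six atoms at the transition state.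

Three things are open. How do the two hydrogen transfers stand in the middle of the path? How high is the barrier, and where is its top? What is left to change at the product end?

Two conventions are needed for the walk along the path: bond orders are Wiberg bond orders in the IAO basis, and energies are given in electronic energy at B3LYP-D3(BJ)/def2-SVP in the gas phase, unless something else is named, and a barrier is counted from the complex of the two partners.

The place to look in the middle of the path is the pair of hydrogen atoms, each between the atom it leaves and the atom it goes to. The calculation finds that at 50% of the stretch of the path in which the bonds change the electronic energy at B3LYP-D3(BJ)/def2-SVP in the gas phase is 43.9 kcal/mol above the complex of the two partners, with H9-C1 at 1.25 Å (bond order 0.59), H5-O3 at 1.51 Å (0.21), C9-H9 at 1.54 Å (0.34), C5-H5 at 1.18 Å (0.70).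

Do the two new bonds to hydrogen change side by side? As for the sequence, along the path H5-O3 lags behind H9-C1. In detail, H9-C1 is half changed at 44% of the stretch of the path in which the bonds change, while H5-O3 is half changed at 62% of that stretch.

Where is the top of the path? In the computed profile the transition state lies at 56% of that stretch. The climb to it is a barrier in electronic energy above the complex of the two partners at B3LYP-D3(BJ)/def2-SVP in the gas phase that comes to 44.4 kcal/mol. A single-point energy on the same geometry yields a barrier in electronic energy above the complex of the two partners at ωB97M-V/def2-TZVP//B3LYP-D3(BJ)/def2-SVP in the gas phase that comes to 52.2 kcal/mol.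

What remains is the product end, where the thing to check is whether H9 and H5 have settled on C1 and O3 and how much contact with C9 and C5 is left. There, at 99% of the stretch of the path in which the bonds change the electronic energy at B3LYP-D3(BJ)/def2-SVP in the gas phase is 22.5 kcal/mol above the complex of the two partners, with H9-C1 at 1.09 Å (bond order 0.90), H5-O3 at 0.99 Å (0.77), C9-H9 at 1.89 Å (0.04), C5-H5 at 1.83 Å (0.08).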